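`C/[CH:3]=[CH:6]/[CH-:5][N+:1](c1ccc(C#N)cc1)=[CH2:8]>>C[C@H:3]1[CH2:8][N:1](c2ccc(C#N)cc2)[CH:5]=[CH:6]1`

`C/[CH:3]=[CH:6]/[CH-:5][N+:1](c1ccccc1Cl)=[CH2:8]>>C[C@@H:3]1[CH2:8][N:1](c2ccccc2Cl)[CH:5]=[CH:6]1`

The pair shown is made of two reactions of a single class: each time, from left to right as drawn, a 1,5-electrocyclisation of a C-vinyl azomethine ylide.

Same in the 4-cyanophenyl member and the 2-chlorophenyl member: a chain of five atoms, C8, N1, C5, C6, C3, with a methyl group on C3 and an aryl group on N1. Left-hand side, each member: an open-chain ylide, formally positive at N1 and formally negative at C5, with C8 as a methylene end double-bonded to N1 and with a C6-C3 double bond at the other end of the chain. Right-hand side, each member: a ring with no formal charges. It has five members. Going round it: N1, C5, C6, C3, C8, and back to N1.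

The right-hand side has one bond that the left-hand side lacks: C8-C3 forms, and that closes the ring. No link between the labelled atoms is lost outright. N1-C8 drops to a single bond, C6-C3 drops to a single bond, and C5-C6 rises to a double bond.

The one group that changes is the aryl group: 4-cyanophenyl in the 4-cyanophenyl member, 2-chlorophenyl in the 2-chlorophenyl member. On both sides it is bonded straight to N1, so it stands on an atom whose bonds change. On its benzene ring, the cyano group is para to N1 and the chlorine is ortho to N1.

The four reaction energies are computed at B3LYP-D3(BJ)/def2-SVP for the gas phase; the four numbers rest on the structures optimised at B3LYP-D3(BJ)/def2-SVP, on which the harmonic frequencies are computed at the same level; which member has the lower, that is the more negative, reaction energy is said only for differences above 1.0 kcal/mol; for both members the reaction energy is taken between the reactant and the product, each at its lowest located minimum, right-hand side less left-hand side; zero-point correction means adding, for each molecule, the energy that its harmonic vibrations keep at absolute zero.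

In electronic energy the 4-cyanophenyl member shows a reaction energy of -45.1 kcal/mol, the 2-chlorophenyl member one of -41.0 kcal/mol, so that the 4-cyanophenyl member lies 4.1 kcal/mol lower.

The reaction energies in the zero-point-corrected energy are -42.2 kcal/mol (the 4-cyanophenyl member) and -38.4 kcal/mol (the 2-chlorophenyl member), so that the 4-cyanophenyl member lies 3.8 kcal/mol lower.

On paper, the 2-chlorophenyl member's reaction forwards and the 4-cyanophenyl member's backwards add up to an exchange, whose energy is the 2-chlorophenyl member's reaction energy less the 4-cyanophenyl member's.

As the kind of energy changes, the 4-cyanophenyl member's reaction energy shifts by +2.9 kcal/mol, the 2-chlorophenyl member's by +2.6 kcal/mol: the difference goes from +4.1 kcal/mol to +3.8 kcal/mol, a change of 0.3 kcal/mol.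

From 112 reactions of this class 154 pairs were formed and counted: a reaction energy shifts by 2.1 kcal/mol in the median, a difference by 0.2 kcal/mol (sizes only); eight in ten differences change by 0.5 kcal/mol at most; of 132 pairs with a lower member in electronic energy, that member is still the lower in the zero-point-corrected energy in 128, the other one in none, and the call is too close in 4; this pair was itself counted for the class.

Looking ahead to the next pair of this class, the difference in electronic energy serves as the estimate in the zero-point-corrected energy, to within 0.5 kcal/mol eight times out of ten; of the 132 ranked pairs the ranking survives in 128; a difference changes by 0.2 kcal/mol in the median, a reaction energy on its own shifts by 2.1 kcal/mol: at least twice as much; what is measured is the change of the kind of energy, not the error of the harmonic treatment.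

For this pair the rule is off by 0.3 kcal/mol, a miss within the 0.5 kcal/mol that covers eight pairs in ten; the ranking is the same both times: the 4-cyanophenyl member lies lower in electronic energy and in the zero-point-corrected energy.

How often such an estimate holds was counted on some computed cases of the class; for further cases it may hold less often.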